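How much energy does the one new bond in this step demand? The reaction as drawn is `c1(cc2sc(NC(N(c3ccc(O)c([c:2]3)C(OC)=O)C[CH:7]=[CH2:8])=O)nc2cc1)Cl>>C(c1[c:2]2c(ccc1O)N(C(=O)Nc1sc3c(n1)ccc(c3)Cl)C[C@H:7]2[CH2:8])(OC)=O`. Read left to right, the step is a five-membered ring closure by an aryl radical on an allyl group. Before any number, what can the drawing settle? C2 is the ring carbon with the open valence, and it sits between the carbon carrying the ester group and the carbon carrying the nitrogen. That nitrogen holds the allyl group, and it also holds a carbonyl group that links through a second nitrogen to the chlorine-bearing bicyclic ring. In the allyl group, a methylene joins the nitrogen to C7, and C7 is doubly bonded to the terminal C8. The drawing gives the changes plainly: C7-C2 forms, C8-C7 becomes a single bond, and no bond breaks. In the product, C8 is a methylene end outside the new ring.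

A drawing gives no distances, though. How close are the two reacting carbons at the saddle point? The computation returns C7-C2 at 2.27 Å at the transition state, set beside a C7-C2 length of 1.53 Å at the end of the path. And what of the double bond? The reactant has C8-C7 at 1.32 Å at the path's start, and the transition state has C8-C7 measuring 1.35 Å at the saddle. The product has C8-C7 of length 1.49 Å at the product end of the path.

Only now can the energy be asked about, and a sceptic wants its terms stated: counting starts at the starting minimum, in gas-phase electronic energy. The origin of geometries and energies is the neural network potential OrbMol v2. How high, then, is the step? The calculation gives a barrier that comes to 3.3 kcal/mol. And where does the step end? For that, the computed figure is a reaction energy that comes to -30.0 kcal/mol from the first minimum to the last. One starting conformer lies behind the barrier. The potential was fitted to ωB97M-V with def2-TZVPD.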